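In `Cl[C:7]#[N+:8][O-:2].CC[C:1](C)=[S:5]>>CC[C@@:1]1(C)[O:2][N:8]=[C:7](Cl)[S:5]1`, the bonds to be made are C7-S5 and O2-C1, and the multiple bonds C7-N8 and S5-C1 have to be reduced in order. The step drawn here, read from left to right, is a 1,3-dipolar cycloaddition of a nitrile oxide to a thiocarbonyl group. The nitrile oxide `[O-:2][N+:8]#[C:7]Cl` is an open chain of chlorine, C7, N8 and O2: C7 bears the chlorine and is triple-bonded to N8, which carries a formal positive charge, and O2 carries a formal negative charge. The thioketone `CC[C:1](C)=[S:5]` has C1 double-bonded to S5, with a methyl and an ethyl group on C1. The product `CC[C@@:1]1(C)[O:2][N:8]=[C:7](Cl)[S:5]1` is a five-membered ring running through C1, O2, N8, C7 and S5. In it, C7-N8 is a double bond, S5-C1 drops to a single bond, and both formal charges are gone. C1 bears four different substituents and is drawn as one enantiomer.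

The geometries come from B3LYP-D3(BJ)/def2-SVP and stay the same at both levels; electronic energies in the gas phase are used throughout; by reaction energy is meant the difference between the separate, relaxed molecules of the two sides. The reaction energy of this step is -43.6 kcal/mol at B3LYP/def2-SVP, -50.5 kcal/mol at B3LYP-D3(BJ)/def2-SVP; that is a shift of -6.9 kcal/mol. Within the class, over 71 counted steps, the shift has its median at -6.8 kcal/mol; -7.9 kcal/mol to -5.3 kcal/mol holds eight of ten; among those counted, this step lies inside that span. As to a further step of the class, the estimate of the reaction energy at B3LYP-D3(BJ)/def2-SVP is the value at B3LYP/def2-SVP less 6.8 kcal/mol, usually to within 1.5 kcal/mol (how far the span above reaches from its median); that margin is on the change of level alone. Applied to this step, the rule turns -43.6 kcal/mol into -50.4 kcal/mol (less 6.8 kcal/mol), against -50.5 kcal/mol at B3LYP-D3(BJ)/def2-SVP; the difference, 0.1 kcal/mol, is inside the margin.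

How often such an estimate holds was counted on some computed cases of the class; for further cases it may hold less often.

With the geometries unchanged, a better level, ωB97M-V/def2-TZVP, gives this step a reaction energy of -58.0 kcal/mol.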